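The step as drawn is `CO[C:8](=O)[CH-:3][N+:1](C)(C)[CH2:4][C:6](C)=[CH2:2]>>CO[C:8](=O)[C@H:3]([CH2:2][C:6](C)=[CH2:4])[N:1](C)C`.

Start with the left side. C3 carries the formal negative charge and one hydrogen, and it is bonded to C8 of the ester group and to N1. N1 bears the formal positive charge and holds two methyl groups, C3 and the methylene carbon C4. C4 is bonded to C6, which bears a methyl group and a double bond to the terminal methylene carbon C2. Read along the chain, C3, N1, C4, C6 and C2 make five atoms in a row, with C3 at one end and C2 at the other.

The right side has the same atoms joined differently. C3 is bonded to C2 and bears four different groups: its hydrogen, the ester group, the dimethylamino group on N1, and the chain through C2. N1 is a neutral amine nitrogen that holds its two methyl groups and C3. The double bond stands between C6 and C4, and C4 is now the terminal methylene carbon.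

The step drawn here, read from left to right, is a [2,3]-sigmatropic rearrangement of an allylic sulfonium or ammonium ylide.

Comparing the two sides, C2-C3 forms and C4-N1 breaks. C6-C4 rises to a double bond and C2-C6 drops to a single bond. Both formal charges are gone on the right.

For the numbers that come next, the level is B3LYP-D3(BJ)/def2-SVP in the gas phase and the energies are given in electronic energy, unless something else is named; a barrier is counted from the minimum at the reactant end of the path. For the bonds, by bond order is meant the Wiberg bond order in the IAO basis, by charge the IAO charge.

Where does the transition state lie? The transition state comes at 19% of the stretch of the path in which the bonds change. The atoms to look at there are C2, C3, C4 and N1. At 19% of the stretch of the path in which the bonds change the electronic energy at B3LYP-D3(BJ)/def2-SVP in the gas phase is 6.4 kcal/mol above the minimum at the reactant end of the path, with C2-C3 at 2.89 Å (bond order 0.13), C4-N1 at 2.01 Å (0.46).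

How high is the barrier? The climb comes out as a 6.4 kcal/mol barrier in electronic energy above the minimum at the reactant end of the path at B3LYP-D3(BJ)/def2-SVP in the gas phase. Beside it stands a 14.3 kcal/mol barrier in electronic energy above the minimum at the reactant end of the path at ωB97M-V/def2-TZVP//B3LYP-D3(BJ)/def2-SVP in the gas phase.

Of the two drawn bonds, which has come further at the transition state? At the transition state, C4-N1 is further along than C2-C3.

And how much of the change in bond order has been made there? The two forming and breaking bonds have made 29% of their change in bond order at the transition state, on average: by that measure (under 40% early, over 60% late) it is early; where it lies on the way, in per cent of the stretch, is another measure.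

Do C4-N1 and C2-C3 change together or one after the other? Along the path C4-N1 changes before C2-C3.

At what point of the stretch does each bond reach the middle of its change? C4-N1 reaches half of its change at 21% of the stretch of the path in which the bonds change, and C2-C3 reaches half of its change at 61% of that stretch.

The path runs in two stages through a single transition state, with no minimum between them.

The bonds to read once more are C2-C3 and C4-N1. At 100% of the stretch of the path in which the bonds change the electronic energy at B3LYP-D3(BJ)/def2-SVP in the gas phase is 21.3 kcal/mol below the minimum at the reactant end of the path, with C2-C3 at 1.62 Å (bond order 0.89), C4-N1 at 2.88 Å (0.01).

The point at 100% of that stretch is not the path's end: its energy stands 17.9 kcal/mol above the minimum at the product end of the path. The calculation gives a -39.2 kcal/mol reaction energy in electronic energy between the minima at the two ends of the path at B3LYP-D3(BJ)/def2-SVP in the gas phase.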